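What sits on the reacting atoms? Read it off the drawing: `N(c1n(c2c(c(=O)n1)n(C)cn2)C)C(c1ccc(-[c:3]2[n:6][n:8][c:4]([n:9][n:11]2)C)cc1)=O.C1[CH:5]=[CH:10]C1>>[N:6]1[C@:3]2(c3ccc(C(=O)Nc4n(C)c5c(n(C)cn5)c(=O)n4)cc3)[C@H:5]3[C@H:10](CC3)[C@:4]([N:9]=[N:11]2)(C)[N:8]=1`. In the six-membered ring of the substrate, C3 carries an aryl ring with an amide at its para position, and the amide nitrogen is joined to a fused ring system. C4 carries a methyl group. Two nitrogens stand between these carbons on each side of the ring: N6 and N8 on one side, N11 and N9 on the other. In the cyclobutene, C5 and C10 are the two carbons of the double bond, and each is joined to a methylene group of the four-membered ring.

In kind, the step is a cycloaddition of an alkene to a tetrazine, as far as the bicycle that still holds nitrogen.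

Which bonds have to change? Two bonds form, C3-C5 and C4-C10. C5-C10 falls to a single bond. N8-N6 and N11-N9 each rise to a double bond.

What would you expect from these structures? The forecaster reasoned that the methyl group on C4 should raise the barrier. The forecaster thought that the aryl ring on C3 should keep the acceptor orbital of the tetrazine low. The forecaster reasoned that a strongly exothermic step should have an early transition state with both forming bonds long. The forecaster judged C3 to be the more electrophilic end of the ring. It reasoned that C3-C5 should be slightly ahead and that C4-C10 should be slightly longer. The neural network potential OrbMol v2 supplied both geometries and energies. The potential was trained to match ωB97M-V/def2-TZVPD. Energies and geometries both include a correction from a small network trained on similar steps at the potential's target DFT level.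

Now look at the transition state. The computed structure shows lengths of 2.18 Å for C3-C5 and 2.12 Å for C4-C10 in the transition structure. C4-C10 is the shorter of the two, so the guess that C3-C5 would be slightly ahead did not hold. The guess of 2.22 Å for C3-C5 turned out 0.04 Å too long. For the second new bond, the guess of 2.29 Å for C4-C10 ended up 0.17 Å too long. For comparison, the computation returns a C3-C5 separation of 1.55 Å at the path's end and C4-C10 at 1.54 Å at the product end.

The charges and the Wiberg bond orders were taken from GFN2-xTB. How far have the new bonds grown at the transition state? You find a bond order of 0.27 for C3-C5 at the saddle point and a bond order of 0.31 for C4-C10. The two alkene carbons show a bond order of 1.52 for C5-C10. The nitrogen pairs show a bond order of 1.54 for N8-N6 and a bond order of 1.55 for N11-N9.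

How high is the climb? Values are gas-phase electronic energy, measured from the separated molecules. The calculation gives an 8.7 kcal/mol barrier. The blind forecast of 10.5 kcal/mol for the barrier proved 1.8 kcal/mol too high. And the far side of the step? There you have a reaction energy of -29.5 kcal/mol, between the isolated, relaxed molecules of the two sides. A single initial conformer lies behind the barrier.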